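In `C[C@H:3]1[CH:7]=[C:5](C2CC2)[CH2:9][C:8](=O)[O:6]1>>C/[CH:3]=[CH:7]/[C:5](C1CC1)=[CH2:9].O=[C:8]=[O:6]` the bonds to break are C9-C8 and C3-O6, the double bonds to make are C9-C5, C7-C3 and O6-C8, and C5-C7 drops to a single bond. The step drawn here, read from left to right, is a retro-hetero-Diels-Alder loss of carbon dioxide from a 3,6-dihydro-2-pyranone to a diene.

Start with the reactant, a six-membered cyclic ester whose ring runs C3, C7, C5, C9, C8, O6 and back to C3. C8 is the ester carbon: it carries the carbonyl oxygen outside the ring and the ring oxygen O6, and its remaining neighbour is the methylene carbon C9. O6 links C8 to C3. C3 is the one stereocentre, bearing a methyl group and a hydrogen. C7 bears a hydrogen and is double-bonded to C5. C5 carries a cyclopropyl group and is joined to C9.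

Both breaking bonds are ring bonds, so the ring is cut in two places, and the piece holding C8 leaves with both its oxygens. Every bond that changes lies between atoms already bonded in the reactant, with no bond forming between atoms that start apart. No hydrogen moves, and the methyl and cyclopropyl groups stay intact on both sides of the arrow.

New on the right is the open-chain diene `[CH2:9]=[C:5](/[CH:7]=[CH:3]/C)C1CC1`. C9 is now a terminal methylene carbon, C5 bears the cyclopropyl group at the junction of the two double bonds, and C3 is no longer a stereocentre: its double bond to C7 is drawn trans, with the methyl group on C3 opposite C5 on C7. Beside it stands carbon dioxide, `O=[C:8]=[O:6]`, with C8 double-bonded to O6 and to the former carbonyl oxygen.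

On geometries from B3LYP-D3(BJ)/def2-SVP throughout: electronic energies in the gas phase, with barriers from the reactant at its lowest located minimum. At M06-2X/def2-TZVP this step's barrier is 37.4 kcal/mol, at ωB97M-V/def2-TZVP 36.1 kcal/mol: a move by -1.3 kcal/mol. Among the 476 steps of its class computed alike the median move is -1.4 kcal/mol; between -1.8 kcal/mol and -0.9 kcal/mol lie eight of ten: this step lies inside that span. A next step of this class computed alike: its barrier at M06-2X/def2-TZVP plus the class's median, give or take 0.5 kcal/mol, is what to expect at ωB97M-V/def2-TZVP: it held in eight of ten or more of these steps. For this step the sum is 36.0 kcal/mol and the barrier at ωB97M-V/def2-TZVP 36.1 kcal/mol: 0.1 kcal/mol apart, within the allowance.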